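The question is which bonds change, in what sequence, and how high the barrier stands in the step `Cc1cc(C2CC2)c[n:9]c1.[CH2:8]1[O:7][O:2]1>>Cc1cc(C2CC2)c[n+:9]([O-:7])c1.[CH2:8]=[O:2]`.

N9 is a ring atom of the pyridine with no substituent of its own, and each of its two neighbours is a ring carbon bearing only hydrogen. The methyl group and the cyclopropyl group sit on the next ring carbons, one on each side of N9. O7 belongs to the three-membered ring of `[CH2:8]1[O:7][O:2]1`, where it is bonded to O2 and to C8, a methylene carbon. As drawn, from left to right, this step is an oxidation of a pyridine at nitrogen to its N-oxide by a dioxirane.

Comparing the two sides, N9-O7 forms, O7-O2 breaks and O7-C8 breaks, and O2-C8 rises to a double bond. O7 ends up on N9 in `Cc1cc(C2CC2)c[n+]([O-])c1`, and O2 stays on C8 in `C=O`.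

The forecaster pictured N9 using its lone pair to attack O7. The forecaster expected O7-O2 to break before O7-C8, since the peroxide bond should be the weakest link. O7-C8 should give way only once O7 had become part of the new N-oxide. O2-C8 would then shorten to a double bond as the remaining fragment collapsed. The forecaster concluded that the path would run in a single stage through one transition state. The forecaster judged the step strongly exothermic and expected that transition state to lie early. The forecaster judged dioxirane a highly reactive oxidant and inferred the height of the barrier from that.

What follows is electronic energy at B3LYP-D3(BJ)/def2-SVP in the gas phase, with each barrier counted from the complex of the two partners, wherever nothing else is named. The charges are IAO charges and the bond orders are of Wiberg's kind, in the IAO basis. Take the three bonds around O7: 2% into the stretch of the path in which the bonds change, the electronic energy at B3LYP-D3(BJ)/def2-SVP in the gas phase stands at 7.9 kcal/mol above the complex of the two partners; N9-O7 is 2.22 Å long (bond order 0.10), O7-O2 is 1.56 Å long (0.87), O7-C8 is 1.37 Å long (0.97).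

Where does the transition state lie? The transition state comes at 40% of the stretch of the path in which the bonds change. The blind forecast that the transition state would be early holds: the three forming and breaking bonds have made 35% of their change in bond order at the transition state, on average: by that measure (under 40% early, over 60% late) it is early; where it lies on the way, in per cent of the stretch, is another measure. Looking at the new bond and the peroxide bond, O7-O2 is further along than N9-O7 at the transition state.

How high does it stand? The calculation arrives at a barrier that comes to 23.9 kcal/mol above the complex of the two partners, in electronic energy at ωB97M-V/def2-TZVP//B3LYP-D3(BJ)/def2-SVP in the gas phase. The path itself has a barrier that comes to 15.2 kcal/mol above the complex of the two partners, in electronic energy at B3LYP-D3(BJ)/def2-SVP in the gas phase. The blind forecast of 12.0 kcal/mol for the barrier in electronic energy above the complex of the two partners at B3LYP-D3(BJ)/def2-SVP in the gas phase came out 3.2 kcal/mol too low.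

In what sequence do the two bonds inside the old ring go? The blind forecast that O7-O2 would change before O7-C8 along the path holds: along the path O7-C8 lags behind O7-O2. O7-O2 is half changed at 37% of the stretch of the path in which the bonds change, and O7-C8 is half changed at 63% of that stretch. On the new bond, N9-O7 is half changed at 47% of that stretch. As to the shape of the path, the blind forecast that the path would run in one stage holds: along the path the bonds change in one stage.

Return to the bonds around O7: 49% into the stretch of the path in which the bonds change, the electronic energy at B3LYP-D3(BJ)/def2-SVP in the gas phase stands at 13.5 kcal/mol above the complex of the two partners; N9-O7 is 1.67 Å long (bond order 0.67), O7-O2 is 2.04 Å long (0.31), O7-C8 is 1.51 Å long (0.73). The point at 49% of that stretch is not the path's end: its energy stands 46.7 kcal/mol above the minimum at the product end of the path. The step has a -33.2 kcal/mol reaction energy between the minima at the two ends of the path, in electronic energy at B3LYP-D3(BJ)/def2-SVP in the gas phase.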